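A: `C[C:12](=[O:8])/[C:1](C)=[N:6]\[CH2:4][OH:11]>>C[C:12]1([OH:11])[O:8][C:1]1(C)[N:6]=[CH2:4]` is the first reaction and `C[N:10]=[CH2:14].N[CH:5]=[O:2]>>C[N:10]1[CH:5](N)[O:2][CH2:14]1` is the second reaction. I propose that we read each one off its drawing, then ask for its barrier, then set the two side by side.

B: Agreed. Start with the first reaction. What goes in?

A: One molecule, `C[C:12](=[O:8])/[C:1](C)=[N:6]\[CH2:4][OH:11]`. It is a chain. C12 is a ketone carbon: it bears a methyl group and the carbonyl oxygen O8. Next to it stands C1, which bears a methyl group of its own and is doubly bonded to the nitrogen N6, an imine. N6 carries the methylene group C4, and C4 carries the hydroxyl oxygen O11.

B: A ketone, an imine and a hydroxyl group in one chain. Which bonds change?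

A: C12-O11 forms and C1-O8 forms. C4-O11 breaks. Three bonds change their order in the drawing: C12-O8 drops to a single bond, C1-N6 drops to a single bond, and C4-N6 rises to a double bond.

B: Read that as a movement of groups.

A: The hydroxyl group leaves the methylene carbon C4 and arrives on the former ketone carbon C12, with its hydrogen still on O11. The former carbonyl oxygen O8 bridges to C1. The double bond at nitrogen moves from one side of N6 to the other side.

B: And the product?

A: It is `C[C:12]1([OH:11])[O:8][C:1]1(C)[N:6]=[CH2:4]`. C12, O8 and C1 make a ring of three atoms that was absent at the start. C12 now bears a methyl group and the hydroxyl group. C1 bears a methyl group and the nitrogen N6, which ends in a terminal methylene group, C4.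

B: How are the reacting atoms arranged at the saddle point?

A: The reacting atoms form a ring of six atoms at the transition state: C12, O8, C1, N6, C4 and O11.

B: Then how high is the barrier, and in which kind of energy do we count it?

A: Conventions come ahead of any value. All barriers here stand at ωB97M-V/def2-TZVP on geometries from B3LYP-D3(BJ)/def2-SVP in the gas phase; the first reaction's barriers are counted from the minimum at the reactant end of the path, the second's from the separated molecules. Zero-point and thermal terms come from the frequencies at B3LYP-D3(BJ)/def2-SVP, at 298.15 K. The first reaction's barrier in kcal/mol: electronic energy 46.3; with zero-point energy 44.8; enthalpy 44.2; free energy (harmonic, 1 atm) 46.1; free energy (low modes after Grimme, 1 M) 45.8.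

B: Now the second reaction. What goes in there?

A: Two molecules. `C[N:10]=[CH2:14]` is an imine: the nitrogen N10 bears a methyl group and is doubly bonded to the methylene carbon C14. `N[CH:5]=[O:2]` is formamide: the carbon C5 bears a hydrogen, an amino group and the carbonyl oxygen O2.

B: Which bonds change?

A: N10-C5 forms and C14-O2 forms. C5-O2 drops to a single bond and C14-N10 drops to a single bond. The imine nitrogen bonds to the carbonyl carbon of the other molecule, and the carbonyl oxygen bonds to the methylene carbon.

B: What is there at the end?

A: One molecule, `C[N:10]1[CH:5](N)[O:2][CH2:14]1`. N10, C5, O2 and C14 make a ring of four atoms. The methyl group stays on N10, and the amino group and the hydrogen stay on C5. At the transition state the reacting atoms form a ring of four atoms.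

B: How high is this barrier in the same five kinds of energy?

A: The barrier of the second reaction, kind by kind, in kcal/mol: 45.8 (electronic energy), 47.6 (with zero-point energy), 46.6 (enthalpy), 59.3 (free energy, harmonic, 1 atm), 57.6 (free energy, low modes after Grimme, 1 M).

B: Compare the drawings now. Where are the two alike?

A: Each has an imine and a carbonyl group at the start. In each, the carbonyl oxygen makes a new bond to an imine carbon, the carbonyl double bond becomes a single bond, and a ring with one oxygen closes. In each, two bonds form.

B: And where do they part?

A: In several places. In the first reaction the two groups sit in one chain, a hydroxyl group migrates, one bond breaks, and an imine double bond is still there at the end, in a new place. In the second reaction the two groups belong to separate molecules, nitrogen is a member of the new ring, and the product is free of double bonds. The new rings have three and four atoms.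

B: Which of these points does a count of molecules and of hydrogens pick out?

A: Reading the two left-hand sides, two molecules go into the second reaction, one into the first reaction; in neither is a hydrogen among the atoms whose bonds form or break.

B: What does the step from enthalpy to free energy do to each barrier?

A: In the calculation, going from enthalpy to free energy (harmonic, 1 atm) moves the second reaction's barrier by +12.7 kcal/mol and the first reaction's by +1.9 kcal/mol: the second reaction's step is the higher by 10.8 kcal/mol.

B: How do these two steps stand among other computed reactions of their own kind?

A: Against a broad computed set, among the 6,951 computed reactions from one molecule the step from enthalpy to free energy has a median of +0.4 kcal/mol and its first and last tenth at -0.7 kcal/mol and +1.7 kcal/mol: the first reaction's, +1.9 kcal/mol, lies above the last. For the other family, among the 1,302 computed reactions from two molecules the step from enthalpy to free energy has a median of +12.4 kcal/mol and its first and last tenth at +10.4 kcal/mol and +14.0 kcal/mol: the second reaction's, +12.7 kcal/mol, lies between these two tenths.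

B: What does the change of standard state do?

A: From 1 atm to 1 M: the second reaction's free-energy barrier, in which two molecules become one saddle point, falls by 1.9 kcal/mol at 298.15 K (RT ln 24.46); the first reaction's, in which one species goes in, stays as it is.

B: Which barrier stands where, in electronic energy and in the final free energy?

A: With the computed barriers side by side, in electronic energy the two barriers lie within 1.0 kcal/mol of each other; in free energy (low modes after Grimme, 1 M) the second reaction's is the higher by 11.8 kcal/mol.

B: Is the direction of that step particular to this pair?

A: In the calculations, the step from enthalpy to free energy is the higher for the reaction from two molecules, as in 100 of 100 pairs of this kind. Where two molecules must meet, the saddle point has less freedom of motion than the separate molecules; the entropy lost, times the temperature, adds to the free-energy barrier.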